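Here is the structure in front of you: `COc1ccc(-n2c[n:10][c:6]3c(s[cH:5][c:9]3-[c:1]3[c:3]([CH3:8])ccc[cH:4]3)c2=O)cc1`. Start at the methoxy group and walk inward. It sits on a benzene ring, and the carbon opposite it bonds to a nitrogen of a pyrimidine ring that also holds a carbonyl group and a second nitrogen, N10. That ring shares an edge with a thiophene, and C6, bonded to N10, is one of the fusion carbons. Step from C6 to C9, and you reach the bond C9-C1, which carries a benzene ring with a methyl group on C3. What moves here? What happens here is a rotation about the bond between two aromatic rings, by way of the flat form. Next to the axis, C5 bears a hydrogen, C6 belongs to a fused ring, C4 bears a hydrogen and C3 bears a methyl group. The calculation used OrbMol v2, a neural network potential.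

Before any calculation, the forecaster saw the methyl on C3 and judged that it keeps the rings out of one plane, leaving a strongly twisted start that weak conjugation could not flatten much further. In the flat form, the forecaster reasoned, the methyl slides past H5 on the less hindered side, the cheaper passage of the pair, with the splayed outer bonds of the thiophene ring giving extra room. Bending bonds and a methyl rotated to straddle H5 were taken to hold that contact to a moderate cost. H4, the forecaster thought, gets pushed toward N10 across the fusion edge, where the mild attraction of the nitrogen lone pair loses to the short distance and leaves a small crowding penalty near C6. Regained conjugation was counted as paying back part of the strain. The forecaster therefore settled on a modest barrier and a somewhat buckled flat structure.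

How far do the rings turn? The angle between the two ring planes is about 50° in the starting form, 0° at the top of the barrier and about 50° in the final form. For the twist at the start the guess was 58°, about 8° too wide. Which atoms meet on the way? In the flat form C6 lines up with C4, and C5 with C3. On the edge where C6 faces C4, the closest contact at the top of the barrier is N10···H4 at 2.08 Å. Where C5 passes C3, the nearest approach is H5···H8 at 2.00 Å. What does the axis do? C9-C1 moves from 1.48 Å through 1.50 Å at the top of the barrier to 1.48 Å. At the top of the barrier the angle C9-C1-C3 comes to 124°; it is 122° in the starting form and 122° in the final form. Now, what does the passage cost? The measure is electronic energy in the gas phase, the zero the first minimum. The path climbs to a saddle point 5.4 kcal/mol above the start. Only one starting conformer was followed. The forecast of 5.0 kcal/mol for the barrier was 0.4 kcal/mol too low. Only this passage was computed, not the one that brings C6 past C3. And how do the ends compare? 0.0 kcal/mol parts the two ends, which count as level. The potential copies ωB97M-V/def2-TZVPD.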